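`[Ni:2]([Cl:5])([C@H:3](C(OC)=O)[CH2:1]c1cccc(c1[C@@H]1OC(=O)NC1=O)SC)<-[P:4](C)(C)C`

The organic partner is the chain C3-C1, held to Ni2 through C3. C3 carries a methyl ester, and C1 carries a benzene ring. The ring carbon next to that attachment holds a five-membered ring built from oxygen, nitrogen and carbonyl carbons, and the ring carbon after it holds a methylthio group. The step is drawn as follows: `[Ni:2]([Cl:5])([C@H:3](C(OC)=O)[CH2:1]c1cccc(c1[C@@H]1OC(=O)NC1=O)SC)<-[P:4](C)(C)C>>[NiH:2]<-1(<-[P:4](C)(C)C)([Cl:5])<-[CH:1](c2c(c(SC)ccc2)[C@H]2C(NC(=O)O2)=O)=[CH:3]1C(OC)=O`. An arrow in the drawing marks a ligand atom that lends electrons to the metal, and arrows from neighbouring carbons stand together for one side-on hold.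

What sits on the metal? In the starting complex Ni2 carries trimethylphosphine and chloride. The step is the loss of a beta hydrogen from a nickel alkyl to the metal. As the drawing has it, Ni2-H1 forms, and C1-H1 breaks; C1 joins Ni2 as part of the bound alkene. At the start H1 and C1 are held by Ni2 in an agostic contact that is not drawn. The bound alkene ends with its two groups on opposite sides of the double bond. On Ni2, C3 lies opposite P4 at the start and the former H1 opposite Cl5 at the end, and no rearranged form was examined. The energies and geometries stem from OrbMol v2, which is a neural network potential. The complex was taken as a singlet throughout.

The forecaster was given the drawing, the kind of step, the method and a note on the starting form, but no number. The forecaster judged the start already primed, with the open site on Ni2 filled by the C1-H1 contact, leaving H1 only a short slide to the metal without any rotation or ligand loss. It reasoned that so little reorganisation pointed to a small barrier for a first-row metal. Chloride was thought to let H1 settle firmly on Ni2, while the phosphine stayed in place and kept the metal electron-rich enough to accept H1 and feed the forming alkene. The ester on C3 was taken to strengthen Ni2-C3 through enolate-like character, steadying the start and pushing the barrier up a little, while the aryl ring on C1 was thought to twist somewhat yet aid the growing alkene by conjugation. The electron-poor product alkene seemed well held through back-donation, but nickel-hydrogen bonds were not strong and the start was comfortable, which pointed to a slightly uphill step. For an uphill step the forecaster expected a rather late saddle point, with Ni2-H1 already almost a full bond.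

Now turn to the calculation. OrbMol v2 aims to copy ωB97M-V/def2-TZVPD; a small network taught at that level on similar steps corrected its electronic energies. The electronic energies include no zero-point energy, while a hydrogen moves in this step. The scale is gas-phase electronic energy, from the starting form. The step takes a climb of 4.0 kcal/mol to the saddle point. The path started from a single starting conformer. The forecast of 6.5 kcal/mol for the barrier was 2.5 kcal/mol too high. The second minimum sits 1.7 kcal/mol above the first. The forecast of 3.0 kcal/mol for end minus start was 1.3 kcal/mol too high. In one direction, forward or back, the barrier is near the error of the method.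

Finally, state the geometry. At the outset Ni2-H1 is 1.59 Å, at the top 1.44 Å, at the finish 1.44 Å, and C1-H1 is 1.23 Å at the outset. At the outset Ni2-C1 is 2.09 Å, and at the outset the angle C1-H1-Ni2 measures 95°. Ni2-C3 passes from 1.91 Å at the outset to 2.02 Å at the top. C3-C1 runs from 1.47 Å through 1.40 Å at the top to 1.36 Å. Ni2-P4 moves from 2.22 Å through 2.17 Å at the top to 2.14 Å. Ni2-Cl5 moves from 2.15 Å at the outset to 2.20 Å at the top and to 2.23 Å at the finish. On Ni2-H1 at the saddle the forecaster named 1.48 Å, which is 0.04 Å too long. The saddle-point length of C1-H1 is left out, as the method fixes it less well.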